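In `F/[CH:7]=[CH:6]/[CH:9]=[CH2:2].Fc1cc(F)cc([CH:5]=[O:8])c1>>Fc1cc(F)cc([C@@H:5]2[C@@H:7](F)[CH:6]=[CH:9][CH2:2][O:8]2)c1` two bonds have to be made: C7-C5 and C2-O8. C7 is the carbon that carries fluorine in `[CH2:2]=[CH:9]/[CH:6]=[CH:7]/F`, C2 is the methylene end of that diene, and C5 is the aldehyde carbon of `[O:8]=[CH:5]c1cc(F)cc(F)c1`, bonded to the difluorophenyl ring. C5-O8 drops to a single bond, C7-C6 and C9-C2 each drop to a single bond, and C6-C9 rises to a double bond. The atoms C5, C7, C6, C9, C2 and O8 make up the six-membered ring of `Fc1cc(F)cc([C@H:5]2[O:8][CH2:2][CH:9]=[CH:6][C@@H:7]2F)c1`, which carries fluorine on C7 and the aryl ring on C5. At the transition state the reacting atoms form a ring of six atoms, and its shape is exo.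

As drawn, from left to right, this step is a hetero-Diels-Alder reaction of a diene with a heterodienophile.

How high is the climb to that transition state? Which kind of energy and which level stand behind such a figure, and how far does the figure move when they change?

Here the level is ωB97M-V/def2-TZVP//B3LYP-D3(BJ)/def2-SVP in the gas phase, energies are told in electronic energy and a barrier is measured from the separated molecules, save where something else is named. The calculation finds a barrier of 26.6 kcal/mol above the separated molecules, in electronic energy at ωB97M-V/def2-TZVP//B3LYP-D3(BJ)/def2-SVP in the gas phase. That figure belongs to the bare electronic energy, and the kinds of energy can now be taken in turn. Taken one kind further, the step shows a barrier of 28.4 kcal/mol above the separated molecules, in electronic energy with zero-point energy at ωB97M-V/def2-TZVP//B3LYP-D3(BJ)/def2-SVP in the gas phase. The enthalpy of activation is the enthalpy of the transition state minus that of the separated reactants. The corresponding figure is a barrier of 27.5 kcal/mol above the separated molecules, in enthalpy at ωB97M-V/def2-TZVP//B3LYP-D3(BJ)/def2-SVP in the gas phase.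

Free energy opens further choices, namely how the low modes are treated and which standard state applies. The first variant yields a barrier of 41.7 kcal/mol above the separated molecules, in free energy (harmonic, 1 atm) at ωB97M-V/def2-TZVP//B3LYP-D3(BJ)/def2-SVP in the gas phase. The treatment of the low modes then leads to a barrier of 42.7 kcal/mol above the separated molecules, in free energy (low modes after Grimme, 1 atm) at ωB97M-V/def2-TZVP//B3LYP-D3(BJ)/def2-SVP in the gas phase. The other standard state pairs them with a barrier of 39.8 kcal/mol above the separated molecules, in free energy (harmonic, 1 M) at ωB97M-V/def2-TZVP//B3LYP-D3(BJ)/def2-SVP in the gas phase and a barrier of 40.8 kcal/mol above the separated molecules, in free energy (low modes after Grimme, 1 M) at ωB97M-V/def2-TZVP//B3LYP-D3(BJ)/def2-SVP in the gas phase.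

The same geometries can also be carried to other levels. Keeping the structures of the saddle point and of the minima on both sides as B3LYP-D3(BJ)/def2-SVP gave them, the barrier in electronic energy above the separated molecules in the gas phase is 20.6 kcal/mol at B3LYP-D3(BJ)/def2-SVP, 22.1 kcal/mol at M06-2X/6-31G(d), 25.9 kcal/mol at M06-2X/def2-TZVP, 18.9 kcal/mol at PBE0-D3(BJ)/def2-SVP and 26.6 kcal/mol at ωB97M-V/def2-TZVP. Each of these values can be set against the barrier of the level that produced the geometries. In the first case, set against B3LYP-D3(BJ)/def2-SVP, M06-2X/6-31G(d)//B3LYP-D3(BJ)/def2-SVP raises the barrier, counted from the separated molecules, by 1.5 kcal/mol; both barriers are in electronic energy in the gas phase. In the second, set against B3LYP-D3(BJ)/def2-SVP, M06-2X/def2-TZVP//B3LYP-D3(BJ)/def2-SVP raises the barrier, counted from the separated molecules, by 5.3 kcal/mol; both barriers are in electronic energy in the gas phase. In the third, set against B3LYP-D3(BJ)/def2-SVP, PBE0-D3(BJ)/def2-SVP//B3LYP-D3(BJ)/def2-SVP lowers the barrier, counted from the separated molecules, by 1.7 kcal/mol; both barriers are in electronic energy in the gas phase.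

What remains is where the step leads. The path ends with a reaction energy that comes to -24.4 kcal/mol between the minima at the two ends of the path, in electronic energy at ωB97M-V/def2-TZVP//B3LYP-D3(BJ)/def2-SVP in the gas phase. The other value is a reaction energy that comes to -20.6 kcal/mol between the minima at the two ends of the path, in electronic energy at B3LYP-D3(BJ)/def2-SVP in the gas phase.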